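A: Start from the drawings. The hydrogen member is `O=[C:3]1[O:4][C@H:7]2C[C@@H:8]12`, the methyl member `C[C@:7]12C[C@H:8]1[C:3](=O)[O:4]2`. Each has a three-membered carbon ring sharing an edge with a four-membered lactone ring, and that shared edge is C7-C8.

B: Which bonds go?

A: C7-C8 breaks and C3-O4 breaks. C3-C8 rises to a double bond, giving the ketene end, and O4-C7 rises to a double bond, giving the carbonyl end. The products are `O=C=CCC=O` and `CC(=O)CC=C=O`.

B: And the varied group stands where?

A: Directly on C7, an atom that gives up one bond and takes on a double bond to O4. It is a hydrogen in one case and a methyl group in the other.

B: What would one say from the structures alone?

A: The forecaster reasoned that C7 would turn electron-deficient on the way to a carbonyl carbon. It reasoned that a methyl group should donate into such a carbon and should also favour the ketone product. The forecaster expected the methyl member to have the lower barrier, with a clear gap.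

B: Conventions before any energy, please.

A: Throughout, the level is ωB97M-V/def2-TZVP//B3LYP-D3(BJ)/def2-SVP in the gas phase and the energies are given in electronic energy, unless something else is named; a barrier is counted from the minimum at the reactant end of the path. On the order of the two, the blind forecast that the methyl member would have the lower barrier holds: the barrier in electronic energy above the minimum at the reactant end of the path at ωB97M-V/def2-TZVP//B3LYP-D3(BJ)/def2-SVP in the gas phase for the hydrogen member, 26.0 kcal/mol, is higher than that for the methyl member, 23.8 kcal/mol.

B: How wide is the gap?

A: In the calculation, the barrier in electronic energy above the minimum at the reactant end of the path at ωB97M-V/def2-TZVP//B3LYP-D3(BJ)/def2-SVP in the gas phase of the methyl member lies 2.2 kcal/mol below that of the hydrogen member. As to its size, the blind forecast of 2.5 kcal/mol for the gap by which the methyl member would lie below the other, both barriers taken in electronic energy above the minimum at the reactant end of the path at ωB97M-V/def2-TZVP//B3LYP-D3(BJ)/def2-SVP in the gas phase, came out 0.3 kcal/mol too large, which counts as a hit.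

B: Now the saddle points. The group is on C7. Begin with C7-C8.

A: The optimised structures say that C7-C8 at the transition state of the hydrogen member, 1.90 Å, is shorter than that bond at the transition state of the methyl member, 1.95 Å.

B: Then the other breaking bond, C3-O4.

A: There C3-O4 at the transition state of the methyl member, 1.68 Å, is shorter than that bond at the transition state of the hydrogen member, 1.76 Å.

B: Where on the path do these saddle points lie?

A: By the computed geometries, the transition state is central in both members.

B: Charges on the four-atom ring of reacting atoms?

A: One definition: by bond order is meant the Wiberg bond order in the IAO basis, by charge the IAO charge, at B3LYP-D3(BJ)/def2-SVP. At the substituted carbon, the charge on C7 at the transition state of the hydrogen member, 0.25 e, is more negative than that at the transition state of the methyl member, 0.39 e. The calculation also finds that the two members are about the same in the charge on C3 and the charge on O4, all at the transition state.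

B: Where does each step end?

A: At the product side, the reaction energy in electronic energy between the minima at the two ends of the path at ωB97M-V/def2-TZVP//B3LYP-D3(BJ)/def2-SVP in the gas phase for the hydrogen member, -9.2 kcal/mol, is higher than that for the methyl member, -10.6 kcal/mol.

B: Back to the lactone bond. Does the C3-O4 distance at the transition state go along with the barrier in this pair?

A: In this pair the lower barrier in electronic energy above the minimum at the reactant end of the path at ωB97M-V/def2-TZVP//B3LYP-D3(BJ)/def2-SVP in the gas phase goes with the shorter C3-O4 distance at the transition state.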